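The structures come first: `C/[N:8]=[C:5](\C1CCCC1)[N:1]=[N+:4]=[N-:7]>>C[n:8]1[c:5](C2CCCC2)[n:1][n:4][n:7]1`. As drawn, from left to right, this step is an azide-tetrazole ring closure. The forecaster thought at once that the lone pair of the imine nitrogen N8 would attack the end nitrogen N7. Read off the drawing, N8 carries the methyl group, C5 carries the cyclopentyl ring, and N1, N4 and N7 make up the azide. The product is drawn with a five-membered ring. N8-N7 is the one bond that forms.

What could be said about the climb from the structures alone? The forecaster reasoned that the methyl group would act as a donor and make that lone pair a stronger nucleophile. The forecaster judged that the azide unit would have to bend considerably on the way to closure. The forecaster concluded that the methyl group should put the barrier toward the lower side of its estimated range. The forecaster expected the new bond to be still long at the saddle point. The forecaster reasoned that the step would be strongly exothermic, and that this should place the transition state on the early side.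

What has to be established before any of that can be tested? The path itself comes first: does one saddle point connect the open chain to the ring? The path has a single stage, and the saddle point has a single imaginary frequency of 279i cm-1.

An energy means little until its terms are fixed. What follows is electronic energy at ωB97M-V/def2-TZVP on geometries from B3LYP-D3(BJ)/def2-SVP in the gas phase wherever nothing else is named, with each barrier counted from the reactant at its lowest located minimum. What separates the two sides of the step? Between them lies a reaction energy in electronic energy between the separate, relaxed molecules of the two sides at ωB97M-V/def2-TZVP//B3LYP-D3(BJ)/def2-SVP in the gas phase that comes to -23.5 kcal/mol. And how high is the saddle point above the open chain? The climb comes out as a barrier in electronic energy above the reactant at its lowest located minimum at ωB97M-V/def2-TZVP//B3LYP-D3(BJ)/def2-SVP in the gas phase that comes to 13.8 kcal/mol. The blind forecast of 22.0 kcal/mol for the barrier in electronic energy above the reactant at its lowest located minimum at ωB97M-V/def2-TZVP//B3LYP-D3(BJ)/def2-SVP in the gas phase came out 8.2 kcal/mol too high.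

Next comes the geometry. How long is the new bond at that point? The optimised structure has an N8-N7 distance of 2.18 Å at the transition state. The forecast of 2.00 Å for N8-N7 came out 0.18 Å too short. For comparison, the path finishes with an N8-N7 distance of 1.35 Å at the product end of the path.

A distance alone leaves the bonding open, and a second measure is needed. Charges are IAO charges and bond orders are Wiberg bond orders in the IAO basis, at B3LYP-D3(BJ)/def2-SVP. What do the two ends of the new bond carry? At one end the calculation has N8 with a charge of -0.32 e at the reactant end of the path and N8 with a charge of -0.25 e at the transition state. At the other end stand N7 with a charge of -0.14 e at the reactant end of the path and N7 with a charge of -0.08 e at the transition state.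

How far has the bonding itself moved at the saddle point? The new bond appears with N8-N7 with a bond order of 0.33. N8-N7 stands at 24% of its change in bond order. What of the remaining bonds along the chain? They stand as C5-N1 with a bond order of 1.09, N8-C5 with a bond order of 1.76 and N4-N7 with a bond order of 2.20. The blind forecast that the transition state would be early holds: the saddle point is early.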